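Here is one way through, `C[C:5](=[CH2:9])[C:4](F)=[CH2:8].COC(=O)C[CH:3]=[O:7]>>COC(=O)C[C@@H:3]1[CH2:8][C:4](F)=[C:5](C)[CH2:9][O:7]1`: we have to make two new bonds, C8-C3 and C9-O7. Around them the drawn bonds shift: C3-O7 drops to a single bond, C8-C4 drops to a single bond, C5-C9 drops to a single bond, and C4-C5 rises to a double bond. The drawn product, `COC(=O)C[C@@H:3]1[CH2:8][C:4](F)=[C:5](C)[CH2:9][O:7]1`, holds a six-membered ring of C3, C8, C4, C5, C9 and O7, with the fluorine on C4 and the methyl group on C5.

Now look at the starting structures again. In `C[C:5](=[CH2:9])[C:4](F)=[CH2:8]` the two methylene ends are different: C8 is bonded to the fluorine-bearing C4, and C9 is bonded to the methyl-bearing C5. In `COC(=O)C[CH:3]=[O:7]` the carbonyl offers C3 and O7. That gives us a fork. On path 4 and path 3, C8-C3 forms and C9-O7 forms. Path 2 and path 1 pair the ends the other way: C9-C3 forms and C8-O7 forms, as in `COC(=O)C[C@@H:3]1[CH2:9][C:5](C)=[C:4](F)[CH2:8][O:7]1`. Within each pairing the bonds are the same and the name differs: path 4 and path 2 are exo, path 3 and path 1 are endo. The products `COC(=O)C[C@H]1CC(F)=C(C)CO1` and `COC(=O)C[C@H]1CC(C)=C(F)CO1` are just the mirror images of those drawn above, and the configuration drawn at C3 is arbitrary: each path, exo or endo, gives both enantiomers of its product.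

What do we want to know? Which pairing of ends comes to the smaller barrier? Does exo or endo make a difference within a pairing? How far has each new bond come at each transition state?

We walk each route to its transition state, and we need two conventions on the board. For the bonds, charges are IAO charges and bond orders are Wiberg bond orders in the IAO basis, at B3LYP-D3(BJ)/def2-SVP. For the heights, unless the sentence names something else, read every energy as electronic energy at ωB97M-V/def2-TZVP on geometries from B3LYP-D3(BJ)/def2-SVP in the gas phase and every barrier as measured from the separated molecules.

Take the exo route that pairs C3 with C8. C8-C3 has covered 49% of the way to its product bond order at the transition state of path 4, and C9-O7 has covered 36% of the way to its product bond order. That saddle point stands at a barrier of 25.0 kcal/mol in electronic energy above the separated molecules at ωB97M-V/def2-TZVP//B3LYP-D3(BJ)/def2-SVP in the gas phase on path 4.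

Next, the exo route that pairs C3 with C9. C9-C3 has covered 51% of the way to its product bond order at the transition state of path 2, and C8-O7 has covered 33% of the way to its product bond order. Here we read a barrier of 25.2 kcal/mol in electronic energy above the separated molecules at ωB97M-V/def2-TZVP//B3LYP-D3(BJ)/def2-SVP in the gas phase on path 2.

Back to C3 and C8, now by the endo name. C8-C3 has covered 50% of the way to its product bond order at the transition state of path 3, and C9-O7 has covered 32% of the way to its product bond order. This saddle point has a barrier of 24.3 kcal/mol in electronic energy above the separated molecules at ωB97M-V/def2-TZVP//B3LYP-D3(BJ)/def2-SVP in the gas phase on path 3.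

There remains the endo route that pairs C3 with C9. C9-C3 has covered 51% of the way to its product bond order at the transition state of path 1, and C8-O7 has covered 33% of the way to its product bond order. Its saddle point shows a barrier of 25.7 kcal/mol in electronic energy above the separated molecules at ωB97M-V/def2-TZVP//B3LYP-D3(BJ)/def2-SVP in the gas phase on path 1.

Now we put path 3 and path 4 side by side. The barrier in electronic energy above the separated molecules at ωB97M-V/def2-TZVP//B3LYP-D3(BJ)/def2-SVP in the gas phase of path 4 and that of path 3 lie 0.7 kcal/mol apart, which counts as about the same. Path 3 and path 4 lie too close to name a winner. Across the whole series the calculation gives a range of 1.4 kcal/mol between the lowest and the highest value of the barrier in electronic energy above the separated molecules at ωB97M-V/def2-TZVP//B3LYP-D3(BJ)/def2-SVP in the gas phase in the series. Setting path 3 beside path 2, the barrier in electronic energy above the separated molecules at ωB97M-V/def2-TZVP//B3LYP-D3(BJ)/def2-SVP in the gas phase on path 3, 24.3 kcal/mol, and that on path 2, 25.2 kcal/mol, are about the same. Between the two routes through C9-C3, the barrier in electronic energy above the separated molecules at ωB97M-V/def2-TZVP//B3LYP-D3(BJ)/def2-SVP in the gas phase on path 2, 25.2 kcal/mol, and that on path 1, 25.7 kcal/mol, are about the same. And for path 1 against path 4, the barrier in electronic energy above the separated molecules at ωB97M-V/def2-TZVP//B3LYP-D3(BJ)/def2-SVP in the gas phase on path 1, 25.7 kcal/mol, and that on path 4, 25.0 kcal/mol, are about the same.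

Where along the way do these saddle points stand? The transition state is central in all four paths. Which new bond has come further within each? At the transition state of path 3, C8-C3 is further along than C9-O7. On the other pairing, at the transition state of path 2, C8-O7 is less advanced than C9-C3, and at the transition state of path 1, C9-C3 is further along than C8-O7.

What do the atoms carry at these points? The methylene end that bonds to C3 carries -0.34 e on C8 at the transition state of path 4 and -0.33 e on C8 at the transition state of path 3 on the routes through C8. On the routes through C9 it carries -0.30 e on C9 at the transition state of path 2 and -0.29 e on C9 at the transition state of path 1.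

Finally, where do the products lie? In rising order of the reaction energy in electronic energy between the separate, relaxed molecules of the two sides at ωB97M-V/def2-TZVP//B3LYP-D3(BJ)/def2-SVP in the gas phase: path 3, -30.1 kcal/mol, and path 4, -30.1 kcal/mol, about the same; path 1, -28.9 kcal/mol, and path 2, -28.9 kcal/mol, about the same.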